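`COC(=O)[C@:7]12C[C@H](C=O)[C@H:8]([CH:5]=[CH:6]1)[O:1][C:2]2=O`

I start with what sits on the reacting atoms. C7 is a quaternary carbon. It carries the ester group, the lactone carbonyl carbon C2, the alkene carbon C6 and a ring methylene. C8 carries the lactone oxygen O1, the alkene carbon C5 and the ring carbon that bears the aldehyde. I write the step out: `COC(=O)[C@:7]12C[C@H](C=O)[C@H:8]([CH:5]=[CH:6]1)[O:1][C:2]2=O>>COC(=O)[C:7]1=[CH:6][CH:5]=[CH:8][C@@H](C=O)C1.O=[C:2]=[O:1]`.

The step drawn here, read from left to right, is a retro-Diels-Alder loss of carbon dioxide from the bicyclic adduct of a 2-pyrone and an alkene.

Now I read the bonds. C7-C2 breaks. C8-O1 breaks. That frees C2 and O1, with the carbonyl oxygen on C2, as carbon dioxide, and O1-C2 rises to a double bond. In the ring, C7-C6 rises to a double bond, C5-C8 rises to a double bond, and C6-C5 drops to a single bond. I commit to that reading.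

What would the structures alone promise? The forecaster reasoned that two single bonds must stretch on the way up. It expected the ester on C7 to ease that climb somewhat by conjugating with the new diene. The forecaster argued that carbon dioxide and a conjugated diene should outweigh the two lost bonds. It thought the flattening of the bridged framework should help too. The step should then be clearly downhill in electronic energy.

Time for numbers, and I fix the convention. Energies are given in electronic energy at ωB97M-V/def2-TZVP//B3LYP-D3(BJ)/def2-SVP in the gas phase and a barrier is counted from the reactant at its lowest located minimum, unless something else is named. The saddle point has a barrier that comes to 36.6 kcal/mol in electronic energy above the reactant at its lowest located minimum at ωB97M-V/def2-TZVP//B3LYP-D3(BJ)/def2-SVP in the gas phase. The blind forecast of 31.0 kcal/mol for the barrier in electronic energy above the reactant at its lowest located minimum at ωB97M-V/def2-TZVP//B3LYP-D3(BJ)/def2-SVP in the gas phase turned out 5.6 kcal/mol too low.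

That figure is bare electronic energy, so I go on through the kinds. Zero-point energy brings a barrier that comes to 34.3 kcal/mol in electronic energy with zero-point energy above the reactant at its lowest located minimum at ωB97M-V/def2-TZVP//B3LYP-D3(BJ)/def2-SVP in the gas phase. Enthalpy gives a barrier that comes to 34.7 kcal/mol in enthalpy above the reactant at its lowest located minimum at ωB97M-V/def2-TZVP//B3LYP-D3(BJ)/def2-SVP in the gas phase. Moving to free energy, I have a barrier that comes to 33.8 kcal/mol in free energy (harmonic, 1 atm) above the reactant at its lowest located minimum at ωB97M-V/def2-TZVP//B3LYP-D3(BJ)/def2-SVP in the gas phase.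

The harmonic picture needs one refinement. Grimme's treatment gives each vibration an entropy between that of a harmonic oscillator and that of a free rotor, closer to the rotor the softer the vibration, while zero-point energy and enthalpy stay harmonic. With it I get a barrier that comes to 33.9 kcal/mol in free energy (low modes after Grimme, 1 atm) above the reactant at its lowest located minimum at ωB97M-V/def2-TZVP//B3LYP-D3(BJ)/def2-SVP in the gas phase. The standard state is my last switch, and I land on a barrier that comes to 33.9 kcal/mol in free energy (low modes after Grimme, 1 M) above the reactant at its lowest located minimum at ωB97M-V/def2-TZVP//B3LYP-D3(BJ)/def2-SVP in the gas phase.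

From where do I count? One molecule goes in, and the end of the path offers a second zero to try. That count yields a barrier that comes to 36.6 kcal/mol in electronic energy above the minimum at the reactant end of the path at ωB97M-V/def2-TZVP//B3LYP-D3(BJ)/def2-SVP in the gas phase.

Now I turn to where the step leads. I note a reaction energy that comes to -14.4 kcal/mol in electronic energy between the minima at the two ends of the path at B3LYP-D3(BJ)/def2-SVP in the gas phase. I then have a reaction energy that comes to -9.9 kcal/mol in electronic energy between the minima at the two ends of the path at ωB97M-V/def2-TZVP//B3LYP-D3(BJ)/def2-SVP in the gas phase. I also find a reaction energy that comes to -6.7 kcal/mol in electronic energy between the separate, relaxed molecules of the two sides at ωB97M-V/def2-TZVP//B3LYP-D3(BJ)/def2-SVP in the gas phase. The blind forecast of -13.0 kcal/mol for the reaction energy in electronic energy between the separate, relaxed molecules of the two sides at ωB97M-V/def2-TZVP//B3LYP-D3(BJ)/def2-SVP in the gas phase turned out 6.3 kcal/mol too low.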